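Right, let us put both partners on the board and read what is drawn. On the left stands `CC(C)/[CH:2]=[S+:8]/[O-:6]`. C2 carries an isopropyl group and one hydrogen, and it is doubly bonded to S8; S8 carries the formal positive charge and is singly bonded to O6, which carries the formal negative charge. Next to it stands `C/[CH:5]=[CH:1]\c1ccco1`. Here C5 carries a methyl group and one hydrogen, C1 carries a furan ring and one hydrogen, and C1 and C5 are joined by the double bond. The furan ring stays whole in the drawing, with its five ring atoms on both sides. The whole change as drawn is `CC(C)/[CH:2]=[S+:8]/[O-:6].C/[CH:5]=[CH:1]\c1ccco1>>CC(C)[C@H:2]1[S:8][O:6][C@@H:5](C)[C@H:1]1c1ccco1`.

As drawn, from left to right, this step is a 1,3-dipolar cycloaddition of a sulfine (a thiocarbonyl oxide) to an alkene.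

The labels tell us what must happen. Two bonds form: C2-C1 joins the carbon with the isopropyl group to the carbon with the furan ring, and O6-C5 joins the oxygen to the carbon with the methyl group. C2-S8 drops to a single bond, and C1-C5 drops to a single bond. The drawn product has a ring of five atoms, running C2, S8, O6, C5, C1 and back to C2, and the formal charges on S8 and O6 are gone from it. Three ring carbons, C2, C5 and C1, are stereocentres as drawn. The transition state here is endo, with methyl as the reference group on the alkene.

What stays open is where on the path the transition state lies and how high it stands. We fix our ground rules first: barriers are counted from the complex of the two partners; unless something else is named they are given in electronic energy, in the gas phase, at B3LYP-D3(BJ)/def2-SVP. The bond orders are of Wiberg's kind, in the IAO basis and the charges are IAO charges.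

Where does the transition state lie? The transition state lies at 48% of the stretch of the path in which the bonds change. How far have the bond changes come there? Judged by how far the bond changes have come, the transition state is early. Our eyes go to C2-C1 and O6-C5 near the top of the climb: at 49% of the stretch of the path in which the bonds change the electronic energy at B3LYP-D3(BJ)/def2-SVP in the gas phase is 16.5 kcal/mol above the complex of the two partners, with C2-C1 at 2.31 Å (bond order 0.35), O6-C5 at 2.01 Å (0.40).

How high is the barrier itself? The calculation arrives at a 16.5 kcal/mol barrier in electronic energy above the complex of the two partners at B3LYP-D3(BJ)/def2-SVP in the gas phase. Beside it stands a 24.7 kcal/mol barrier in electronic energy above the complex of the two partners at ωB97M-V/def2-TZVP//B3LYP-D3(BJ)/def2-SVP in the gas phase. The path runs in one stage.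

Then we stay with C2-C1 and O6-C5: at 100% of the stretch of the path in which the bonds change the electronic energy at B3LYP-D3(BJ)/def2-SVP in the gas phase is 18.3 kcal/mol below the complex of the two partners, with C2-C1 at 1.71 Å (bond order 0.90), O6-C5 at 1.46 Å (0.92). The point at 100% of that stretch is not the path's end: its energy stands 10.4 kcal/mol above the minimum at the product end of the path. Across the step we have a reaction energy in electronic energy between the minima at the two ends of the path at B3LYP-D3(BJ)/def2-SVP in the gas phase that comes to -28.7 kcal/mol. The def2-SVP basis is too small for the bonds of oxidised sulfur. This step's reaction energy is better taken from ωB97M-V/def2-TZVP, which on the same geometries gives -25.6 kcal/mol.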